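I make molecules, so I read the drawing first and look at what sits on each reacting atom. The reaction as drawn is `[CH:8]#[N+:6][S-:5].CC(=O)c1ccc([C:7]#[CH:2])cc1>>CC(=O)c1ccc(-[c:7]2[cH:8][n:6][s:5][cH:2]2)cc1`. On the left partner, C8 carries one hydrogen and a triple bond to N6. N6 bears the formal plus charge and is joined to S5, which bears the formal minus charge and has no other neighbour. In the other partner, C2 is the terminal carbon and carries one hydrogen, while C7 carries a benzene ring. That benzene ring has an acetyl group on the position across from C7. So the two ends of the triple bond C7-C2 differ: one bears a hydrogen, the other a ring.

The step drawn here, read from left to right, is a 1,3-dipolar cycloaddition of a nitrile sulfide to an alkyne.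

Two bonds form, C8-C7 and S5-C2. Carbon C8 meets the ring-bearing C7, and sulfur S5 meets the terminal C2. C8-N6 and C7-C2, both triple on the left, end up as members of the new ring. The product on the right is a five-membered ring that holds one sulfur and one nitrogen, side by side, and carries the benzene ring with its acetyl group untouched.

Now the ground rules for the figures: barriers are counted from the complex of the two partners; unless something else is named they are given in electronic energy, in the gas phase, at B3LYP-D3(BJ)/def2-SVP. For the bonds, the bond orders are of Wiberg's kind, in the IAO basis and the charges are IAO charges.

Where does the transition state lie? The transition state lies at 23% of the stretch of the path in which the bonds change. Look at the two pairs of atoms that have to meet, C8 with C7 and S5 with C2. 23% into the stretch of the path in which the bonds change, the electronic energy at B3LYP-D3(BJ)/def2-SVP in the gas phase stands at 11.8 kcal/mol above the complex of the two partners; C8-C7 is 2.29 Å long (bond order 0.23), S5-C2 is 2.69 Å long (0.26).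

How high is that top? The calculation gives a barrier in electronic energy above the complex of the two partners at B3LYP-D3(BJ)/def2-SVP in the gas phase that comes to 11.8 kcal/mol. Right beside it stands a barrier in electronic energy above the complex of the two partners at ωB97M-V/def2-TZVP//B3LYP-D3(BJ)/def2-SVP in the gas phase that comes to 14.1 kcal/mol.

How far have the bond changes come at that top? Judged by how far the bond changes have come, the transition state is early. Do the two new bonds change together or one after the other? At the transition state, S5-C2 and C8-C7 are about equally far along. C8-C7 reaches half of its change at 44% of the stretch of the path in which the bonds change, and S5-C2 reaches half of its change at 47% of that stretch. And how many stages does the path have? The path has a single stage.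

Now take C8-C7 and S5-C2 once more. 74% into the stretch of the path in which the bonds change, the electronic energy at B3LYP-D3(BJ)/def2-SVP in the gas phase stands at 36.8 kcal/mol below the complex of the two partners; C8-C7 is 1.51 Å long (bond order 1.07), S5-C2 is 2.24 Å long (0.94). The point at 74% of that stretch is not the path's end: its energy stands 41.6 kcal/mol above the minimum at the product end of the path. The step as drawn carries a reaction energy of -78.4 kcal/mol in electronic energy between the minima at the two ends of the path at B3LYP-D3(BJ)/def2-SVP in the gas phase.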